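The bonds to be made in `O=C[C:3]([CH:8]=[CH2:7])=[CH2:2].Fc1cc(F)cc(C[CH:1]=[O:5])c1>>O=C[C:3]1=[CH:8][CH2:7][O:5][C@@H:1](Cc2cc(F)cc(F)c2)[CH2:2]1` are C2-C1 and C7-O5. Nothing is drawn as a bond broken outright: C1-O5 drops to a single bond, C2-C3 drops to a single bond, C8-C7 drops to a single bond, and C3-C8 rises to a double bond. The aldehyde carbon C1 of the second molecule carries the difluorobenzyl group and ends up bonded to C2, while its oxygen O5 ends up bonded to C7. A six-membered ring thus closes in the product, running C3, C8, C7, O5, C1, C2, and the formyl group stays on C3.

As drawn, from left to right, this step is a hetero-Diels-Alder reaction of a diene with a heterodienophile.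

The saddle point and the minima on both sides were optimised at B3LYP-D3(BJ)/def2-SVP, and every other level named below is a single point on those geometries. At the saddle point the reacting atoms form a ring of six atoms, and the transition state is endo. Three questions are open. How high is the barrier at the level of the geometries? How much energy separates the two sides? And how far do these two numbers differ from level to level?

Throughout, energies are given in electronic energy at B3LYP-D3(BJ)/def2-SVP in the gas phase and a barrier is counted from the separated molecules, unless something else is named. The calculation finds a barrier that comes to 14.8 kcal/mol in electronic energy above the separated molecules at B3LYP-D3(BJ)/def2-SVP in the gas phase. For the two sides, the computed figure is a -33.0 kcal/mol reaction energy in electronic energy between the separate, relaxed molecules of the two sides at B3LYP-D3(BJ)/def2-SVP in the gas phase.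

What do other levels make of these geometries? The first to ask is M06-2X/6-31G(d). Its single points yield a barrier that comes to 17.4 kcal/mol in electronic energy above the separated molecules at M06-2X/6-31G(d)//B3LYP-D3(BJ)/def2-SVP in the gas phase. Between the two sides lies a -39.0 kcal/mol reaction energy in electronic energy between the separate, relaxed molecules of the two sides at M06-2X/6-31G(d)//B3LYP-D3(BJ)/def2-SVP in the gas phase. With B3LYP-D3(BJ)/def2-SVP as the reference, M06-2X/6-31G(d)//B3LYP-D3(BJ)/def2-SVP gives a barrier, counted from the separated molecules, that is 2.6 kcal/mol higher, in electronic energy in the gas phase.

The next level differs from that one in the basis set alone. Single points with it deliver a barrier that comes to 19.4 kcal/mol in electronic energy above the separated molecules at M06-2X/6-311+G(d,p)//B3LYP-D3(BJ)/def2-SVP in the gas phase. The two ends of the step are set apart by a -34.9 kcal/mol reaction energy in electronic energy between the separate, relaxed molecules of the two sides at M06-2X/6-311+G(d,p)//B3LYP-D3(BJ)/def2-SVP in the gas phase. With B3LYP-D3(BJ)/def2-SVP as the reference, M06-2X/6-311+G(d,p)//B3LYP-D3(BJ)/def2-SVP gives a barrier, counted from the separated molecules, that is 4.6 kcal/mol higher, in electronic energy in the gas phase.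

Two other levels keep the basis set of the geometry's own level. What does PBE0-D3(BJ)/def2-SVP say of the step? Its single points come out with a barrier that comes to 13.0 kcal/mol in electronic energy above the separated molecules at PBE0-D3(BJ)/def2-SVP//B3LYP-D3(BJ)/def2-SVP in the gas phase. For the two sides they deliver a -41.8 kcal/mol reaction energy in electronic energy between the separate, relaxed molecules of the two sides at PBE0-D3(BJ)/def2-SVP//B3LYP-D3(BJ)/def2-SVP in the gas phase. With B3LYP-D3(BJ)/def2-SVP as the reference, PBE0-D3(BJ)/def2-SVP//B3LYP-D3(BJ)/def2-SVP gives a barrier, counted from the separated molecules, that is 1.8 kcal/mol lower, in electronic energy in the gas phase.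

Last comes the remaining level, again as single points on those geometries. Computed in this way, the step has a barrier that comes to 18.4 kcal/mol in electronic energy above the separated molecules at ωB97X-D/def2-SVP//B3LYP-D3(BJ)/def2-SVP in the gas phase. Between the two sides stands a -38.6 kcal/mol reaction energy in electronic energy between the separate, relaxed molecules of the two sides at ωB97X-D/def2-SVP//B3LYP-D3(BJ)/def2-SVP in the gas phase. With B3LYP-D3(BJ)/def2-SVP as the reference, ωB97X-D/def2-SVP//B3LYP-D3(BJ)/def2-SVP gives a barrier, counted from the separated molecules, that is 3.6 kcal/mol higher, in electronic energy in the gas phase.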